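The forecaster in this case had the structures, the list of bonds that change, the level and the medium in front of it. No number of the calculation reached it, and neither did any geometry of the path. The step as drawn is `COC[C@H](C)[c:2]1[n:5][s:7][c:8](=O)[o:3]1>>COC[C@H](C)[C:2]#[N+:5][S-:7].O=[C:8]=[O:3]`. As drawn, from left to right, this step is a loss of carbon dioxide from a 1,3,4-oxathiazol-2-one to a nitrile sulfide.

The reactant holds a five-membered ring. C2 bears the side chain, a methine carbon with a methyl group and a methoxymethyl group. N5 links C2 to S7, and C8 bears the carbonyl oxygen and sits between S7 and O3. The bonds C2-O3 and S7-C8 break. C8 leaves with O3 and the carbonyl oxygen as carbon dioxide, while C2, N5 and S7 remain joined as the nitrile sulfide.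

The forecaster reasoned that the saturated substituent on C2 would play only a minor role. The barrier was expected to stay close to that of the bare parent ring. The forecaster judged that the ring would have to give up its stabilization as a high-energy dipole was created. The forecaster thought that the stability of carbon dioxide would compensate only in part. For the two breaking bonds, the forecaster reasoned that the sulfur-carbon bond was the weaker one and that sulfur was soft and polarizable. It argued that S7-C8 should therefore be stretched much further than C2-O3 at the transition state. The forecaster expected C2-O3 to resist cleavage because O3 was already bonded to C8 and the new triple bond would emerge only as C2 was released. The forecaster concluded that the transition state would be central because C2-O3 should still be moderately stretched and the carbon dioxide should not yet be linear.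

For the energies, barriers are counted from the minimum at the reactant end of the path; unless something else is named they are given in electronic energy, in the gas phase, at M06-2X/def2-TZVP//B3LYP-D3(BJ)/def2-SVP. The calculation gives a barrier in electronic energy above the minimum at the reactant end of the path at M06-2X/def2-TZVP//B3LYP-D3(BJ)/def2-SVP in the gas phase that comes to 37.3 kcal/mol. The blind forecast of 33.0 kcal/mol for the barrier in electronic energy above the minimum at the reactant end of the path at M06-2X/def2-TZVP//B3LYP-D3(BJ)/def2-SVP in the gas phase came out 4.3 kcal/mol too low. The same path carries a reaction energy of 12.7 kcal/mol in electronic energy between the minima at the two ends of the path at M06-2X/def2-TZVP//B3LYP-D3(BJ)/def2-SVP in the gas phase.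

The geometry comes next, beginning with the ring bond to oxygen. The optimised structures have C2-O3 measuring 1.37 Å at the reactant end of the path and C2-O3 measuring 2.06 Å at the transition state. The forecast of 1.90 Å for C2-O3 came out 0.16 Å too short. On the sulfur side of the ring the computed structures show S7-C8 measuring 1.79 Å at the reactant end of the path and S7-C8 measuring 2.18 Å at the transition state. The forecast of 2.45 Å for S7-C8 came out 0.27 Å too long. The forecast that S7-C8 would be stretched much further than C2-O3 does not hold: C2-O3 has lengthened more.

For the electronic structure along the path, bond orders are Wiberg bond orders in the IAO basis and charges are IAO charges, at B3LYP-D3(BJ)/def2-SVP. The breaking bonds stand at a C2-O3 bond order of 0.25 at the transition state and an S7-C8 bond order of 0.54. Beside these stand a C2-N5 bond order of 2.30 and a C8-O3 bond order of 1.54. Among the charges, the sulfur end shows 0.34 e on S7 at the reactant end of the path and 0.09 e on S7 at the transition state. For the ring oxygen the pair is -0.30 e on O3 at the reactant end of the path and -0.45 e on O3 at the transition state.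

How far along the path does the saddle point stand? C2-O3 has made 76% of its change in bond order, and S7-C8 has made 49% of its change in bond order. The two breaking bonds have made 62% of their change in bond order on average. The blind forecast that the transition state would be central does not hold: this is a late transition state.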